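Student: Which atoms change partners in this azide step, and what does each side look like?

Tutor: Start with the groups at the reacting atoms in `N#CC[C:8]1=[CH:3]CCC[C@H:6]1[N:1]=[N+:5]=[N-:4]>>N#CC[C:8]1=[CH:6]CCC[C@@H:3]1[N:4]=[N+:5]=[N-:1]`. On the left, C6 carries one hydrogen and the azide group, bound through N1, and its neighbour C8 carries the cyanomethyl group and no hydrogen. C3, joined to C8 by the double bond, carries one hydrogen. The step drawn here, read from left to right, is a [3,3]-sigmatropic shift of an allylic azide (Winstein rearrangement). The two sides of this step are mirror images of one molecule, which a drawing without stereo marks does not show: the step is degenerate. Each side is a six-membered carbon ring with one double bond. In the azide chain of the reactant, N1 is the atom on carbon, N5 is the central atom with the positive formal charge, and N4 is the terminal atom with the negative formal charge. On the product side, N4-C3 is a new bond and N1-C6 is gone, which leaves N1 as the terminal atom with the negative formal charge. C8-C3 drops to a single bond, and C6-C8 rises to a double bond. C3 now bears the azide group beside its one hydrogen and is the stereocentre of the product, as C6 is of the reactant. All energies are electronic energies in the gas phase; the two levels differ in how the energy is computed, not in the structures: the geometries are those of B3LYP-D3(BJ)/def2-SVP; a reaction energy is the difference between the reactant and the product, each at its lowest located minimum. The reaction energy of this step is 0.0 kcal/mol at B3LYP-D3(BJ)/def2-SVP, -0.1 kcal/mol at ωB97M-V/def2-TZVP; the shift is -0.1 kcal/mol. For this class (108 counted steps), shifts run from -2.5 kcal/mol to -0.5 kcal/mol in eight cases of ten, with a median of -1.6 kcal/mol; this step is not among those counted; it lies over that span. Given a further step of the class, take 1.6 kcal/mol off its reaction energy at B3LYP-D3(BJ)/def2-SVP to estimate the one at ωB97M-V/def2-TZVP, usually to within 1.1 kcal/mol, as far as that span reaches from the median; such a margin covers the move from one level to the other and says nothing of the error left at the second. Applied to this step, the rule turns 0.0 kcal/mol into -1.6 kcal/mol (less 1.6 kcal/mol); at ωB97M-V/def2-TZVP the calculation gives -0.1 kcal/mol, 1.5 kcal/mol away, outside the margin.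

How often such an estimate holds was counted on some computed cases of the class; for further cases it may hold less often.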